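The forecaster thought first of how the two molecules on the left of the arrow would suit each other. The step is drawn as `CCC[NH2+:4][BH3-:7].C1CC1[N:6]=[CH2:9]>>CCC[NH:4][BH2:7].C1CC1[NH:6][CH3:9]`. As drawn, from left to right, this step is a transfer of two hydrogens from an amine borane to an imine. Partner A is `[BH3-:7][NH2+:4]CCC`, which bears N4, H4, B7 and H7, and partner B is `[CH2:9]=[N:6]C1CC1`, which bears N6 and C9.

What can be read off the drawing before anything is computed? N4 carries a propyl group, the hydrogen H4 and a second hydrogen, and it is bonded to B7, which carries H7 and two further hydrogens. N4 is drawn with a positive formal charge and B7 with a negative one. N6 carries a cyclopropyl ring of three carbons and is joined by a double bond to C9, a methylene end. On the right of the arrow, the former H4 sits on N6 and the former H7 sits on C9. Two bonds form, H4-N6 and H7-C9, and two break, H4-N4 and B7-H7, while C9-N6 drops to a single bond.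

What would such a drawing suggest to someone with no numbers at hand? The forecaster reasoned that H7 on boron would be hydridic and that C9 would be the electrophilic end of its double bond. It reasoned that H4 on N4 would be acidic and that N6 would be basic. The forecaster concluded that the polarity of the partners would match well. It also expected a strongly exothermic step. From these two points the forecaster inferred a figure for the barrier. And where on the path would the saddle point lie? The forecaster judged that the transition state would be central, midway along the hydride transfer. It expected B7-H7 to be stretched yet unbroken and H7-C9 to be still long, and it guessed a length for each.

What has to be settled next is the height of the step, and for that a convention is needed. Here the level is ωB97X-D/def2-TZVP//B3LYP-D3(BJ)/def2-SVP in the gas phase, energies are told in electronic energy and a barrier is measured from the separated molecules, save where something else is named. How far apart do the two ends of the step lie? The calculation gives a reaction energy of -29.5 kcal/mol between the separate, relaxed molecules of the two sides, in electronic energy at ωB97X-D/def2-TZVP//B3LYP-D3(BJ)/def2-SVP in the gas phase. And the climb on the way there: how much does it depend on the method chosen? One set of structures, the saddle point and the minima on both sides as optimised at B3LYP-D3(BJ)/def2-SVP, gives a barrier in electronic energy above the separated molecules in the gas phase of 6.4 kcal/mol at B3LYP-D3(BJ)/def2-SVP, 9.3 kcal/mol at B3LYP-D3(BJ)/6-31G(d), 11.7 kcal/mol at M06-2X/6-31G(d), 13.8 kcal/mol at M06-2X/def2-TZVP and 12.9 kcal/mol at ωB97X-D/def2-TZVP. The blind forecast of 22.0 kcal/mol for the barrier in electronic energy above the separated molecules at ωB97X-D/def2-TZVP//B3LYP-D3(BJ)/def2-SVP in the gas phase came out 9.1 kcal/mol too high.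

Which pair of frontier orbitals stands closer in energy? The gap from the HOMO of partner A to the LUMO of partner B at B3LYP-D3(BJ)/def2-SVP, 7.0 eV, is smaller than the gap from the HOMO of partner B to the LUMO of partner A at B3LYP-D3(BJ)/def2-SVP, 7.4 eV.

Now the two bonds that carry H7, beginning with the one it leaves. The forward path opens with B7-H7 measuring 1.23 Å at the reactant end of the path and goes on to B7-H7 measuring 1.38 Å at the transition state. The forecast of 1.38 Å for B7-H7 came out exactly right, which counts as a hit. What of the bond that receives H7? The path closes with H7-C9 measuring 1.11 Å at the product end of the path, and it passes through H7-C9 measuring 1.45 Å at the transition state. The forecast of 1.52 Å for H7-C9 came out 0.07 Å too long, which counts as a hit.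

The other hydrogen, H4, needs the same question. The path opens there with H4-N4 measuring 1.04 Å at the reactant end of the path and goes on to H4-N4 measuring 1.23 Å at the transition state. On the receiving side stands H4-N6 measuring 1.35 Å, and the path closes with H4-N6 measuring 1.02 Å at the product end of the path.

Lengths alone leave open how much of each bond remains. By bond order is meant the Wiberg bond order in the IAO basis, by charge the IAO charge, at B3LYP-D3(BJ)/def2-SVP. For the two bonds that break, the bond order of H4-N4 at the transition state, 0.51, and that of B7-H7, 0.54, are about the same. For the two that form, the bond order of H4-N6 at the transition state, 0.39, and that of H7-C9, 0.40, are about the same. The carbon-nitrogen and boron-nitrogen links need a look as well, with C9-N6 with a bond order of 1.42 at the transition state and B7-N4 with a bond order of 0.94.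

How much charge has moved between the partners by then? Partner A has given up 0.13 e of charge at the transition state, and partner B has taken up 0.13 e of charge at the transition state. And on single atoms? On boron the path opens with a charge of -0.36 e on B7 at the reactant end of the path and goes on to a charge of -0.21 e on B7 at the transition state. On the imine nitrogen it opens with a charge of -0.25 e on N6 at the reactant end of the path and goes on to a charge of -0.38 e on N6 at the transition state.

Is there an intermediate stage to look for anywhere along the way? The path runs in one stage, and along the path H4-N6 and H7-C9 change together.

That leaves the question of position: how far has each bond come at the saddle point? H4-N4 has covered 37% of the way to its product bond order at the transition state, and H4-N6 has covered 37% of the way to its product bond order. H4-N4 and H4-N6 are about equally far along at the transition state. For the pair around H7, B7-H7 has covered 44% of the way to its product bond order at the transition state, and H7-C9 has covered 42% of the way to its product bond order. B7-H7 and H7-C9 are about equally far along at the transition state. On average the four forming and breaking bonds stand at 40% of their change in bond order at the transition state. The blind forecast that the transition state would be central holds: the saddle point is central.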